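`CC(=O)O[c:7]1[cH:5]cc[c:3]([O:2][CH2:11][CH:6]=[CH2:4])[cH:1]1`

Two bonds carry this step: C1-C4 forms and O2-C11 breaks. The starting material `[CH2:4]=[CH:6][CH2:11][O:2][c:3]1cc[cH:5][c:7](OC(C)=O)[cH:1]1` is an allyl aryl ether with an acetate group on the ring carbon C7. The oxygen O2 sits on C3 and holds the allyl chain through C11; the chain runs from C11 through C6 to the terminal carbon C4. C1 is the ring carbon between C3 and C7. In the product `[CH2:11]=[CH:6][CH2:4][C@H:1]1[C:3](=[O:2])C=C[CH:5]=[C:7]1OC(C)=O` the allyl group hangs on C1 through C4. The rest of the drawing changes with it. C3-O2 rises to a double bond, giving a ketone. C11-C6 rises to a double bond, and C6-C4 drops to a single bond, so the alkene of the chain ends up at the other end of the allyl unit. C1 becomes a carbon with four single bonds and is a stereocentre, and the benzene ring is left as a cyclohexadienone that still bears the acetate.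

At the saddle point, six of the labelled atoms, C1, C3, O2, C11, C6 and C4, make up a ring, and the optimised structure has it in a chair shape. A changing bond, C5-C7, lies outside that ring.

How high is the barrier for trading a benzene ring against a dienone, and how far does the number depend on the level chosen? A word on bookkeeping comes before any energy: what follows is electronic energy at B3LYP-D3(BJ)/def2-SVP in the gas phase wherever nothing else is named, with each barrier counted from the reactant at its lowest located minimum. The geometry's own level yields a 33.5 kcal/mol barrier in electronic energy above the reactant at its lowest located minimum at B3LYP-D3(BJ)/def2-SVP in the gas phase. For the balance between the two sides, the same calculation arrives at a reaction energy in electronic energy between the separate, relaxed molecules of the two sides at B3LYP-D3(BJ)/def2-SVP in the gas phase that comes to 8.3 kcal/mol.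

Next come the single points. Keeping the basis set and changing the functional leads to a 36.8 kcal/mol barrier in electronic energy above the reactant at its lowest located minimum at PBE0-D3(BJ)/def2-SVP//B3LYP-D3(BJ)/def2-SVP in the gas phase. Against the starting value, going from B3LYP-D3(BJ)/def2-SVP to PBE0-D3(BJ)/def2-SVP//B3LYP-D3(BJ)/def2-SVP, in electronic energy in the gas phase, raises the barrier, counted from the reactant at its lowest located minimum, by 3.2 kcal/mol. The product side then comes with a reaction energy in electronic energy between the separate, relaxed molecules of the two sides at PBE0-D3(BJ)/def2-SVP//B3LYP-D3(BJ)/def2-SVP in the gas phase that comes to 7.8 kcal/mol.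

What does the third level say? Its answer is a 39.4 kcal/mol barrier in electronic energy above the reactant at its lowest located minimum at ωB97X-D/def2-TZVP//B3LYP-D3(BJ)/def2-SVP in the gas phase. Here going from B3LYP-D3(BJ)/def2-SVP to ωB97X-D/def2-TZVP//B3LYP-D3(BJ)/def2-SVP, in electronic energy in the gas phase, raises the barrier, counted from the reactant at its lowest located minimum, by 5.8 kcal/mol. For the ether and the dienone this calculation finds a reaction energy in electronic energy between the separate, relaxed molecules of the two sides at ωB97X-D/def2-TZVP//B3LYP-D3(BJ)/def2-SVP in the gas phase that comes to 6.8 kcal/mol.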